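`C[C:5]1=[CH:2]C[CH:7]=[CH:4]1.FC(F)[CH:6]=[O:3]>>C[C:5]1=[CH:4][C@@H:7]2C[C@H:2]1[C@@H:6](C(F)F)[O:3]2`

`C[C:5]1=[CH:2]C[CH:7]=[CH:4]1.CCC[CH:6]=[O:3]>>CCC[C@@H:6]1[C@@H:2]2C[C@@H:7]([CH:4]=[C:5]2C)[O:3]1`

The pair shown is made of two reactions of a single class: each time, from left to right as drawn, a hetero-Diels-Alder reaction of a diene with a heterodienophile.

Both members use the same diene: a five-membered carbon ring with a methyl group on C5, double bonds at C2-C5 and C4-C7, and a ring methylene between C2 and C7. On the left-hand side of the difluoromethyl member, this diene stands beside difluoroacetaldehyde; on the left-hand side of the propyl member, it stands beside butanal. Each aldehyde has its carbonyl at C6-O3. The right-hand side of each member is one bridged bicyclic molecule, with a six-membered ring of C2, C5, C4, C7, O3 and C6 and the methylene spanning C2 and C7. Two bonds are new there: C2-C6 forms between a diene end and the aldehyde carbon, and C7-O3 forms between the other diene end and the aldehyde oxygen. Three double bonds are gone: C2-C5 drops to a single bond, C4-C7 drops to a single bond, and C6-O3 drops to a single bond. C5-C4 rises to a double bond. The one group that changes is the substituent on C6, difluoromethyl in one member and propyl in the other. On each side it sits directly on C6, an atom whose bonds change: on the left on the carbonyl carbon, on the right on a ring carbon bonded to C2 and O3.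

Two reaction energies within 1.0 kcal/mol of each other are too close to call; otherwise the more negative one is named as the lower; one definition serves both members: right-hand side less left-hand side, taken between the separate, relaxed molecules of the two sides; the level B3LYP-D3(BJ)/def2-SVP and the gas phase are common to the four reaction energies; the structures of reactants and products were optimised once, at B3LYP-D3(BJ)/def2-SVP, and their harmonic frequencies come from that level too; a molecule's zero-point-corrected energy takes in, beside the electronic energy, the energy that its harmonic vibrations keep at absolute zero.

The reaction energies in electronic energy are -18.7 kcal/mol (the difluoromethyl member) and -9.2 kcal/mol (the propyl member): a difference of 9.5 kcal/mol, and the difluoromethyl member lies lower.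

For the reaction energy in the zero-point-corrected energy the calculation returns -13.3 kcal/mol for the difluoromethyl member and -3.9 kcal/mol for the propyl member; the two differ by 9.4 kcal/mol, with the difluoromethyl member the lower.

Run the propyl member's reaction forwards and the difluoromethyl member's backwards, on paper: the energy of that exchange is the propyl member's reaction energy less the difluoromethyl member's.

From electronic energy to the zero-point-corrected energy, +5.4 kcal/mol is the shift of the difluoromethyl member's reaction energy and +5.3 kcal/mol that of the propyl member's; the difference reads +9.5 kcal/mol in electronic energy and +9.4 kcal/mol in the zero-point-corrected energy and so changes by 0.1 kcal/mol.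

For 1,373 counted pairs from 1,245 reactions of the class, one reaction energy shifts by 5.4 kcal/mol and a pair's difference by 0.2 kcal/mol (median sizes); in eight pairs out of ten the difference changes by 0.4 kcal/mol at most; a lower member is named in electronic energy in 977 pairs; in the zero-point-corrected energy that member stays lower in 948, gives way in none, and the call is too close in 29; this pair was itself counted for the class.

In the case of one more pair from this class, estimate the difference in the zero-point-corrected energy by the one in electronic energy; eight times out of ten the two lie within 0.4 kcal/mol; the lower member stays the lower in 948 of 977 pairs that can be ranked; a difference changes by 0.2 kcal/mol in the median, a reaction energy on its own shifts by 5.4 kcal/mol: at least twice as much; what is measured is the change of the kind of energy, not the error of the harmonic treatment.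

For this pair the rule is off by 0.1 kcal/mol, a miss within the 0.4 kcal/mol that covers eight pairs in ten; the difluoromethyl member stays the lower member, in electronic energy and in the zero-point-corrected energy.

How often such an estimate holds was counted on some computed cases of the class; for further cases it may hold less often.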